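The bonds to be broken and made are read from `CC(=O)CC[N:3]1[C:4](=O)[N:6](CCC(C)=O)[C:1]1=O>>CC(=O)CC[N:3]=[C:4]=O.CC(=O)CC[N:6]=[C:1]=O`. Two bonds of the ring have to go: N3-C1 breaks and C4-N6 breaks. No pair of atoms that starts apart ends up joined; instead, N3-C4 rises to a double bond and N6-C1 rises to a double bond. The ring of the reactant has four atoms, two nitrogens alternating with two carbonyl carbons, and each nitrogen carries the same side chain with a ketone group. Both products are one and the same molecule, `CC(=O)CCN=C=O`.

The step drawn here, read from left to right, is an uncatalysed cycloreversion of an isocyanate dimer (a 1,3-diazetidine-2,4-dione), computed in the gas phase.

One saddle point can carry several numbers as its barrier, all of them correct. How high does the saddle point between the ring and the two fragments lie? How far does that figure move when the energy method changes while the geometries stay the same? What does a surrounding continuum do to it? And where do the fragments end up relative to the ring?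

For the energies that follow, here the level is ωB97M-V/def2-TZVP//B3LYP-D3(BJ)/def2-SVP in the gas phase, energies are told in electronic energy and a barrier is measured from the reactant at its lowest located minimum, save where something else is named. On that footing, the calculation gives a 33.6 kcal/mol barrier at ωB97M-V/def2-TZVP//B3LYP-D3(BJ)/def2-SVP in the gas phase, in electronic energy, above the reactant at its lowest located minimum.

The same structures can then be taken through other levels. Set side by side, the barrier in electronic energy above the reactant at its lowest located minimum in the gas phase, always with the saddle point and the minima on both sides as optimised at B3LYP-D3(BJ)/def2-SVP, comes to 33.5 kcal/mol at B3LYP-D3(BJ)/def2-SVP, 31.5 kcal/mol at B3LYP/6-31G(d), 33.4 kcal/mol at M06-2X/6-311+G(d,p) and 33.6 kcal/mol at ωB97M-V/def2-TZVP. Two of these values can also be read as shifts against the level of the geometries. Going from B3LYP-D3(BJ)/def2-SVP to B3LYP/6-31G(d)//B3LYP-D3(BJ)/def2-SVP, in electronic energy in the gas phase, lowers the barrier, counted from the reactant at its lowest located minimum, by 2.0 kcal/mol. Likewise, going from B3LYP-D3(BJ)/def2-SVP to M06-2X/6-311+G(d,p)//B3LYP-D3(BJ)/def2-SVP, in electronic energy in the gas phase, moves the barrier, counted from the reactant at its lowest located minimum, by 0.1 kcal/mol: the two values count as about the same.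

The remaining variation concerns the surroundings, with two continuum treatments for each of two solvents. The barrier, counted from the reactant at its lowest located minimum, rises by 1.2 kcal/mol on the way from the gas phase into a conductor-like polarizable continuum model of acetonitrile, at B3LYP-D3(BJ)/def2-SVP, in electronic energy. With the second treatment of that solvent, the barrier, counted from the reactant at its lowest located minimum, rises by 2.3 kcal/mol on the way from the gas phase into the SMD (solvation model based on density) continuum model of acetonitrile, at B3LYP-D3(BJ)/def2-SVP, in electronic energy. The other solvent comes next. The barrier, counted from the reactant at its lowest located minimum, moves by 0.6 kcal/mol on the way from the gas phase into a conductor-like polarizable continuum model of toluene, at B3LYP-D3(BJ)/def2-SVP, in electronic energy: the two values count as about the same. With its second treatment, the barrier, counted from the reactant at its lowest located minimum, rises by 1.9 kcal/mol on the way from the gas phase into the SMD (solvation model based on density) continuum model of toluene, at B3LYP-D3(BJ)/def2-SVP, in electronic energy.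

What remains is where the step leads. The step has a reaction energy of 4.3 kcal/mol at B3LYP-D3(BJ)/def2-SVP in the gas phase, in electronic energy, between the minima at the two ends of the path. It also has a reaction energy of 7.8 kcal/mol at ωB97M-V/def2-TZVP//B3LYP-D3(BJ)/def2-SVP in the gas phase, in electronic energy, between the minima at the two ends of the path.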